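Student: What happens, bond by bond, when `C[O:9][CH2:4][C@@H:5](C)CO` falls apart into `[CH-]=[O+]C` and `CCCO`?

Tutor: Let us begin with what the drawing shows. C4 is a methylene carbon. It carries the methoxy oxygen O9 on one side, the carbon C5 on the other, and the hydrogen H4. C5 is a stereocentre with a methyl group, a hydroxymethyl group and its own hydrogen. With the labels written in, the reaction is `C[O:9][CH2:4][C@@H:5](C)CO>>C[O+:9]=[CH-:4].C[CH2:5]CO`. Three bonds change as drawn. C4-C5 breaks. C4-H4 breaks. C5-H4 forms. The atoms C4, C5 and H4 make up a ring of three atoms at the transition state. What is left of the ether end is a carbon, C4, bonded only to O9 and one hydrogen, and it is drawn with a double bond to O9 and separated formal charges. The other fragment is propanol, in which C5 has become a methylene carbon.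

What would one expect from these structures alone? A forecaster who saw no numbers pictured the step as a carbene insertion into a carbon-hydrogen bond run backwards. The forecaster reasoned that the oxygen lone pair would steady the emerging divalent carbon, but that the cost should still come close to that of cutting a carbon-carbon bond. It reasoned that the reverse insertion should need only a small increment, so the forward barrier was expected to lie just above the energy of the products. The forecaster concluded that the transition state should be late. The forecaster argued that the hydrogen moves ahead of the carbon-carbon bond in an insertion, so in this direction C4-C5 was expected to give way before C4-H4. The forecaster pictured one saddle point with two separate motions, which would make a path in two stages.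

Now we walk along the path. Two conventions are needed: what follows is electronic energy at B3LYP-D3(BJ)/def2-SVP in the gas phase wherever nothing else is named, with each barrier counted from the minimum at the reactant end of the path, and charges are IAO charges and bond orders are Wiberg bond orders in the IAO basis.

Look at the triangle of C4, C5 and H4 on the way up, and ask where H4 stands between its two carbons: 26% into the stretch of the path in which the bonds change, the electronic energy at B3LYP-D3(BJ)/def2-SVP in the gas phase stands at 79.9 kcal/mol above the minimum at the reactant end of the path; C5-H4 is 1.63 Å long (bond order 0.14), C4-H4 is 1.13 Å long (0.81), C4-C5 is 2.31 Å long (0.67).

Where does the top of the path come? The calculation puts it this way: the transition state lies at 33% of the stretch of the path in which the bonds change. On that question, the blind forecast that the transition state would be late does not hold: judged by how far the bond changes have come, the transition state is early.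

How high is the top? The calculation gives a barrier of 83.1 kcal/mol in electronic energy above the minimum at the reactant end of the path at B3LYP-D3(BJ)/def2-SVP in the gas phase. With the second functional on the same geometry it gives a barrier of 88.2 kcal/mol in electronic energy above the minimum at the reactant end of the path at ωB97M-V/def2-TZVP//B3LYP-D3(BJ)/def2-SVP in the gas phase. As to the height, the blind forecast of 82.0 kcal/mol for the barrier in electronic energy above the minimum at the reactant end of the path at B3LYP-D3(BJ)/def2-SVP in the gas phase came out 1.1 kcal/mol too low, which counts as a hit.

Next, look at the product end of the stretch and check the same three bonds again: 100% into the stretch of the path in which the bonds change, the electronic energy at B3LYP-D3(BJ)/def2-SVP in the gas phase stands at 71.3 kcal/mol above the minimum at the reactant end of the path; C5-H4 is 1.11 Å long (bond order 0.90), C4-H4 is 2.08 Å long (0.05), C4-C5 is 3.01 Å long (0.04). At this level, the top lies further above this product end than the forecast of a barrier just above the products suggested.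

Do the bonds change one after the other? For the carbon-carbon bond the calculation finds that C4-C5 is half changed at 35% of the stretch of the path in which the bonds change. For the bond that H4 leaves, C4-H4 is half changed at 38% of that stretch. On the sequence, the blind forecast that C4-C5 would change before C4-H4 along the path stays open: the calculation does not settle it. On the shape of the path, the forecast that the path would run in two stages does not hold: along the path the bonds change in one stage.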